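The forecaster's first thought went to the drawn change itself: `Fc1c(F)c(F)c(C[S:1][O:9][CH2:3][C:4]#[CH:7])c(F)c1F>>Fc1c(F)c(F)c(C[S@@:1]([CH:7]=[C:4]=[CH2:3])=[O:9])c(F)c1F`. As drawn, from left to right, this step is a [2,3]-sigmatropic rearrangement of a propargylic sulfenate to an allenyl sulfoxide.

What can you read off the drawing? On the left, S1 bears a benzyl group with five ring fluorines and is bonded to O9, O9 to C3 and C3 to C4, and C4 holds a triple bond to C7. On the right, S1 bears both C7 and O9, and the three carbons C7, C4 and C3 form an allene. So C7-S1 forms and C3-O9 breaks. Along the chain, C4-C3 rises to a double bond, O9-S1 rises to a double bond and C7-C4 drops to a double bond.

What did the forecaster make of all this? The forecaster pictured S1 attacking C7 and C3-O9 breaking in one concerted shift through a cyclic array of five atoms. And the energy of the change? The forecaster reasoned that a weak sulfur-oxygen single bond would give way to a robust sulfur-oxygen double bond in the sulfoxide. It reasoned that the step should be clearly downhill, and it concluded that the transition state should be early, with both distances like those of the reactant.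

How high would the climb be? The forecaster thought the fluorinated benzyl group would draw electron density away from S1 and make it a poorer nucleophile toward C7. That effect should add a little to the barrier. Bending the linear alkyne within the five-atom array should cost some energy as well. From these costs the forecaster inferred a figure for the barrier. The forecaster reasoned that an early transition state would leave C3-O9 only modestly stretched and C7-S1 still long. It then guessed a value for each of those two distances.

Now you can turn to the calculation, starting with its convention: unless something else is named, an energy here is an electronic energy with zero-point energy at ωB97M-V/def2-TZVP on geometries from B3LYP-D3(BJ)/def2-SVP in the gas phase, and a barrier is counted from the minimum at the reactant end of the path. How high is the climb, then? The calculation gives a 22.1 kcal/mol barrier in electronic energy with zero-point energy above the minimum at the reactant end of the path at ωB97M-V/def2-TZVP//B3LYP-D3(BJ)/def2-SVP in the gas phase. The blind forecast of 17.0 kcal/mol for the barrier in electronic energy with zero-point energy above the minimum at the reactant end of the path at ωB97M-V/def2-TZVP//B3LYP-D3(BJ)/def2-SVP in the gas phase was 5.1 kcal/mol too low. What does the whole step come to? Its balance is a reaction energy in electronic energy with zero-point energy between the minima at the two ends of the path at ωB97M-V/def2-TZVP//B3LYP-D3(BJ)/def2-SVP in the gas phase that comes to -5.2 kcal/mol. And between the two ends? The path runs in one stage.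

Next, look at the two bonds at the heart of the change. The new bond has C7-S1 measuring 1.83 Å at the product end of the path and C7-S1 measuring 2.38 Å at the transition state. The forecast of 2.45 Å for C7-S1 was 0.07 Å too long, which counts as a hit. The breaking bond has C3-O9 measuring 1.43 Å at the reactant end of the path and C3-O9 measuring 1.90 Å at the transition state. The forecast of 1.95 Å for C3-O9 was 0.05 Å too long, which counts as a hit.

How far has each bond come at the saddle point? You need one definition for that: by bond order is meant the Wiberg bond order in the IAO basis, by charge the IAO charge, at B3LYP-D3(BJ)/def2-SVP. The optimised structure carries a C7-S1 bond order of 0.36 at the transition state and a C3-O9 bond order of 0.48. In terms of progress, C7-S1 has made 43% of its change in bond order, and C3-O9 has made 50% of its change in bond order. The chain between them shows a C4-C3 bond order of 1.40, an O9-S1 bond order of 1.14 and a C7-C4 bond order of 2.40. The two forming and breaking bonds have made 47% of their change in bond order on average, and the structure has a synchronicity of 0.92 at the transition state. The blind forecast that the transition state would be early does not hold: the transition state is central.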